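`COC(=O)[N+:6](=[O:7])[O-:1].C[CH:2]=[CH2:4]`

Note to self: the nitro compound plus propene, one step. Start with what sits where. N6 is the nitro nitrogen, and it carries the carbonyl carbon of a methyl ester group directly. Two oxygens hang on N6: O7, drawn with a double bond and no formal charge, and O1, drawn with a single bond and a negative charge, while N6 itself is drawn positive. On the other partner, C2 is the inner alkene carbon, with the methyl group and one hydrogen on it, and C4 is the methylene end, with two hydrogens. The double bond between them therefore has one substituted end and one unsubstituted end.

The step as drawn: `COC(=O)[N+:6](=[O:7])[O-:1].C[CH:2]=[CH2:4]>>COC(=O)[N:6]1[O:7][CH2:4][C@@H:2](C)[O:1]1`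

Read the labels across the arrow. O7 ends up on C4 and O1 ends up on C2, so two oxygens of one nitrogen bridge the two carbons of one alkene. O7-C4 forms and O1-C2 forms. O7-N6 drops to a single bond, and C4-C2 drops to a single bond. The formal charges on N6 and O1 are gone in the product, where N6 is a neutral nitrogen with three single bonds: to O7, to O1 and to the ester carbon. The methyl group stays on C2, which is now a stereocentre carrying O1, C4, the methyl group and one hydrogen. C4 is now a methylene group between O7 and C2. The ester group stays on N6.

The product has a saturated ring of five atoms, running N6, O7, C4, C2, O1 and back to N6. Three of those atoms come from the nitro unit and two from the alkene. At the transition state the reacting atoms form a ring of five atoms, with an exo shape.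

Each number in a solvent rests on single points at the gas-phase geometries, in electronic energy at B3LYP-D3(BJ)/def2-SVP, and is set against the gas phase; the barrier is counted from the complex of the two partners; up to 0.5 kcal/mol counts as about the same.

For this step the calculation finds a barrier of 23.4 kcal/mol in the gas phase.

In acetonitrile the conductor-like model lowers the barrier by 0.8 kcal/mol and SMD lowers it by 0.4 kcal/mol: the second counts as about the same as in the gas phase.

In toluene the conductor-like model lowers the barrier by 0.4 kcal/mol and SMD raises it by 0.1 kcal/mol: both count as about the same as in the gas phase.

Between the two solvents in the conductor-like model the barrier differs by 0.4 kcal/mol, which counts as about the same.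

By charge is meant the IAO charge.

The labelled atoms are N6, O7 and O1 of the nitro group and C2 and C4 of the alkene: O7-C4 and O1-C2 form, O7-N6 and C4-C2 drop to single bonds, and N6-O1 stays drawn as a single bond.

The labelled atoms bear 0.37 e less charge, whatever its sign, at the transition state than at the reactant end of the path.

Take 100 steps computed alike whose labelled atoms bear over 0.10 e less charge, signs aside, at the transition state: acetonitrile in the conductor-like model lowers the barrier in 31 of them, leaves it about the same in 38 and raises it in 31; this step is among the 31 with the lower barrier; in SMD acetonitrile leaves this step's barrier about the same.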